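A: Here is the step as drawn: `O1[C@@]23C(C)(CC[C@H]1[C@]3(CC[C@@](O)(C)C[C@H]2[OH:4])C)C.c1(cc[n+:2]([C:1](C(C)C)=O)cc1)N1CCCC1.[O-:7][C:6](C)=O>>C(C)(C)[C:1]([O:4][C@H]1[C@@]23C(CC[C@H](O3)[C@]2(CC[C@](C)(O)C1)C)(C)C)=O.C[C:6]([OH:7])=O.c1(cc[n:2]cc1)N1CCCC1`. O4 sits on a ring carbon that carries one hydrogen and is flanked by a methylene group and a quaternary carbon bearing an ether oxygen. That ether oxygen belongs to a four-membered ring. A second hydroxyl group sits on a tertiary carbon with a methyl group, and the product keeps it unchanged.

B: And the acyl partner?

A: C1 is a carbonyl carbon that carries an isopropyl group and is bonded to N2, the positively charged ring nitrogen of the pyridinium. The pyrrolidine ring stands on the ring carbon opposite N2. O7 is the negatively charged oxygen of the acetate. The change drawn is an acyl transfer from an acyl pyridinium ion to an alcohol, with a carboxylate taking the proton.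

B: Which bonds change as drawn?

A: O4-C1 forms, H4-O7 forms, C1-N2 breaks and O4-H4 breaks.

B: How long are the two breaking bonds in the reactants, and how long are the new bonds in the products?

A: The reactants have a C1-N2 separation of 1.46 Å in the path's first minimum and O4-H4 measuring 1.00 Å at the reactant end. The products have O4-C1 of length 1.37 Å at the path's product end and H4-O7 measuring 0.98 Å at the product end.

B: Between those two pictures, where does the saddle point stand? Is the proton nearer O4 or O7, and how far has the bond to N2 stretched?

A: The optimised structure has 1.85 Å for O4-C1 and 1.29 Å for H4-O7 and 1.53 Å for C1-N2 and 1.14 Å for O4-H4 at the saddle point.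

B: And the bond orders? Note that the Wiberg bond orders were taken from GFN2-xTB.

A: For the new bonds, the saddle point has O4-C1 with a bond order of 0.42 at the saddle and H4-O7 with a bond order of 0.33. For the breaking bonds, it has C1-N2 with a bond order of 0.82 and O4-H4 with a bond order of 0.50. On the acetate, the computation yields C6-O7 with a bond order of 1.33.

B: How large is the barrier?

A: For the energies, the scale is gas-phase electronic energy, from the reactant-side minimum; at the start of the path the molecules form a single complex. Energies and structures rest on OrbMol v2 (a neural network potential). The potential imitates ωB97M-V/def2-TZVPD. A small network trained on similar steps at the potential's target DFT level corrected each electronic energy. The computation gives a 7.0 kcal/mol barrier. A single conformer and arrangement of the partners was followed, and a lower one may exist.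

B: And where does the step finish?

A: The step comes out with an energy change of -19.8 kcal/mol, from one end of the path to the other, with the products still together as one complex. Electronic energies hold no zero-point energy, and a hydrogen moves in this step. At the end of this path the pyridine has left the carbon; a shallow tetrahedral adduct on the way is not ruled out at the reference level.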